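Question: for the shift of an amino group from carbon to nitrogen in `[H]/[N:6]=[N:9]/[C:7](C)(N)[NH2:5]`, giving `C[C:7](=[NH2+])[N:9]([NH-:6])[NH2:5]`, how high is the barrier and what does the transition state look like?

The forecaster could see the two drawn structures, the list of bonds that change, the method and the medium. It could see no energy, no distance and no bond order. From the drawing anyone can read the following. C7 carries a methyl group, two amino groups and the azo nitrogen N9, which is doubly bonded to N6. In the step the bond C7-N5 breaks and the bond N5-N9 forms. The product is drawn with a positive formal charge on the nitrogen that stays on C7 and a negative formal charge on N6.

The forecaster pictured N5 bridging the bond between C7 and N9 in a three-membered arrangement. It reasoned that the pi electrons of the azo unit would have to move onto N6, and that the remaining amino group would support the carbon that gives up a substituent. The forecaster judged that separated charge would be poorly compensated where nothing surrounds the molecule, so the transition state should come late on the path. The forecaster argued that the barrier should be raised by the tight bridged geometry. It thought that the azo nitrogen would be only a weak acceptor for the incoming lone pair, and that the building of charge on N6 would add to the cost. The help from the amino group that stays behind was expected to ease this only in part. For a late saddle point the forecaster expected the breaking bond to be stretched beyond a normal single bond, while the forming bond should already be fairly short.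

Now the geometry of the optimised saddle point. Three of the four labelled atoms, C7, N5 and N9, form the ring there, and N6 lies outside it. For the new bond the calculation finds an N5-N9 distance of 1.97 Å at the transition state, against an N5-N9 distance of 1.42 Å at the product end of the path. The blind forecast of 1.75 Å for N5-N9 at the transition state was 0.22 Å too short. The bond to carbon starts from a C7-N5 distance of 1.46 Å at the reactant end of the path, and the saddle point shows a C7-N5 distance of 2.32 Å at the transition state. On this second length, the forecast of 1.95 Å for C7-N5 was 0.37 Å too short.

How far have the bonds come? A word on definitions: the bond orders are of Wiberg's kind, in the IAO basis and the charges are IAO charges, at B3LYP-D3(BJ)/def2-SVP. The migrating nitrogen keeps a bond order of 0.16 for C7-N5 at the transition state and has a bond order of 0.43 for N5-N9. The two neighbouring bonds stand at a bond order of 1.24 for C7-N9 and a bond order of 1.46 for N9-N6. In terms of progress, C7-N5 has made 85% of its change in bond order, whereas N5-N9 has made 40% of its change in bond order. Furthermore, on average the two forming and breaking bonds stand at 62% of their change in bond order. As to the place of the saddle point on the path, the blind forecast that the transition state would be late holds: the saddle point is late.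

Finally the energy, with its convention: energies are given in electronic energy at ωB97M-V/def2-TZVP//B3LYP-D3(BJ)/def2-SVP in the gas phase, unless something else is named, and a barrier is counted from the minimum at the reactant end of the path. The computed climb is a barrier in electronic energy above the minimum at the reactant end of the path at ωB97M-V/def2-TZVP//B3LYP-D3(BJ)/def2-SVP in the gas phase that comes to 62.6 kcal/mol. The blind forecast of 45.0 kcal/mol for the barrier in electronic energy above the minimum at the reactant end of the path at ωB97M-V/def2-TZVP//B3LYP-D3(BJ)/def2-SVP in the gas phase was 17.6 kcal/mol too low.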